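What does this step cost, and what does its transition state look like? It helps to begin with what a forecaster could see and what it could not. The forecaster had the structures, the bonds that change, the level and the medium in front of it, and it had no number of the calculation. Let us look at what it looked at. The reaction as drawn is `COC(=O)[CH-:3][N+:1](=O)[O-].F[C:9](=[CH2:4])[CH:7]=[O:5]>>COC(=O)[C@H:3]([N+:1](=O)[O-])[CH2:4]/[C:9](F)=[CH:7]\[O-:5]`. As drawn, from left to right, this step is a conjugate addition to an unsaturated carbonyl compound. Partner A is `COC(=O)[CH-:3][N+:1](=O)[O-]`, which bears N1 and C3, and partner B is `[CH2:4]=[C:9](F)[CH:7]=[O:5]`, which bears C4, O5, C7 and C9.

Read the drawing atom by atom. In partner A, C3 carries the formal negative charge and bears both the ester group and the nitro group, whose nitrogen is N1. In partner B, C4 is the methylene end of a carbon-carbon double bond, C9 at its other end bears the fluorine, and C7 is the aldehyde carbon, doubly bonded to O5. One bond forms, C3-C4. C4-C9 drops to a single bond, C9-C7 rises to a double bond, and C7-O5 drops to a single bond. In the drawn product O5 carries the negative charge.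

The forecaster reasoned that a carbanion flanked by an ester and a nitro group would be stabilized and sluggish. The forecaster judged the fluoroaldehyde to be an unusually activated acceptor, and it thought the fluorine would help by induction. The forecaster assumed that the complex would be bound by electrostatics. The forecaster argued that the transition state would cost some of the stabilization at C3, and that this cost would shape the barrier. The forecaster expected a stretched forming bond at the saddle point, since C4 should have only begun to pyramidalize. It reasoned that a strong acceptor and a highly stabilized nucleophile would shift the geometry toward the reactant side, but it was mistaken about the nucleophile: by the Hammond postulate, stabilizing a nucleophile shifts the transition state toward the product side. The forecaster concluded from the stretched bond that the transition state would be early.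

Now to the calculation, beginning with the geometry. For the new bond the calculation gives C3-C4 at 1.54 Å at the product end of the path, with C3-C4 at 2.01 Å at the transition state. The forecast of 2.20 Å for C3-C4 came out 0.19 Å too long.

How far have the bonds come at that point? By bond order is meant the Wiberg bond order in the IAO basis, by charge the IAO charge, at B3LYP-D3(BJ)/ma-def2-SVP (with p functions on hydrogen). The saddle point shows a C3-C4 bond order of 0.47 at the transition state. Along the chain from C4 to O5 stand a C4-C9 bond order of 1.39, a C9-C7 bond order of 1.27 and a C7-O5 bond order of 1.58. On partner A comes a C3-N1 bond order of 1.10. C3-C4 stands at 49% of its change in bond order. The blind forecast that the transition state would be early does not hold: the saddle point is central.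

Which way does charge run between the two partners? Partner A has given up 0.43 e of charge at the transition state, and partner B has taken up 0.43 e of charge at the transition state. The frontier orbitals of the two partners belong here too. The gap from the HOMO of partner A to the LUMO of partner B at B3LYP-D3(BJ)/ma-def2-SVP (with p functions on hydrogen), 3.4 eV, is smaller than the gap from the HOMO of partner B to the LUMO of partner A at B3LYP-D3(BJ)/ma-def2-SVP (with p functions on hydrogen), 6.6 eV.

Now the energies. Energies are given in electronic energy with zero-point energy at ωB97M-V/def2-TZVP//B3LYP-D3(BJ)/ma-def2-SVP (with p functions on hydrogen) in a conductor-like polarizable continuum model of dimethyl sulfoxide, unless something else is named, and a barrier is counted from the complex of the two partners; the geometries were optimised in that medium too. Bringing the partners into their transition-state shapes has a price, and the electronic distortion energy of partner B at B3LYP-D3(BJ)/ma-def2-SVP (with p functions on hydrogen) in a conductor-like polarizable continuum model of dimethyl sulfoxide, 13.3 kcal/mol, is larger than that of partner A, 7.1 kcal/mol. Against that stands an electronic interaction energy of -13.7 kcal/mol between the two distorted partners at the transition state at B3LYP-D3(BJ)/ma-def2-SVP (with p functions on hydrogen) in a conductor-like polarizable continuum model of dimethyl sulfoxide. Between the two ends of the path the calculation places a -1.3 kcal/mol reaction energy in electronic energy with zero-point energy between the minima at the two ends of the path at ωB97M-V/def2-TZVP//B3LYP-D3(BJ)/ma-def2-SVP (with p functions on hydrogen) in a conductor-like polarizable continuum model of dimethyl sulfoxide. The continuum enters the picture as well. Going from the gas phase to a conductor-like polarizable continuum model of dimethyl sulfoxide at B3LYP-D3(BJ)/ma-def2-SVP (with p functions on hydrogen), both on the geometries optimised in a conductor-like polarizable continuum model of dimethyl sulfoxide, in electronic energy, raises the barrier, counted from the separated molecules, by 10.8 kcal/mol. That leaves the height of the saddle point itself, across the functionals. The barrier in electronic energy with zero-point energy above the complex of the two partners in a conductor-like polarizable continuum model of dimethyl sulfoxide, always with the saddle point and the minima on both sides as optimised at B3LYP-D3(BJ)/ma-def2-SVP (with p functions on hydrogen), comes to 8.5 kcal/mol at B3LYP-D3(BJ)/ma-def2-SVP (with p functions on hydrogen), 12.9 kcal/mol at M06-2X/def2-TZVP, 7.7 kcal/mol at PBE0-D3(BJ)/def2-TZVP, 12.1 kcal/mol at ωB97X-D/def2-TZVP and 13.2 kcal/mol at ωB97M-V/def2-TZVP. The blind forecast of 11.0 kcal/mol for the barrier in electronic energy with zero-point energy above the complex of the two partners at ωB97M-V/def2-TZVP//B3LYP-D3(BJ)/ma-def2-SVP (with p functions on hydrogen) in a conductor-like polarizable continuum model of dimethyl sulfoxide came out 2.2 kcal/mol too low.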